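`COc1cccc(-c2cc[c:1](-[c:4]3[n:6][o:2][c:5](=O)[o:9]3)cn2)c1`

Start with the drawing. A pyridine ring carries a methoxyphenyl group on one side and, at C1, a five-membered ring made up of C4, N6, O2, C5 and O9. C4 is the ring carbon joined to C1, and its ring neighbours are N6 and O9. C5 sits between O2 and O9 and carries a carbonyl oxygen. Written out, the step is `COc1cccc(-c2cc[c:1](-[c:4]3[n:6][o:2][c:5](=O)[o:9]3)cn2)c1>>COc1cccc(-c2cc[c:1]([N:6]=[C:4]=[O:9])cn2)c1.O=[C:5]=[O:2]`. As drawn, from left to right, this step is a loss of carbon dioxide from a dioxazolone to an isocyanate (the Lossen type). In the drawing, C1-N6 forms, and C1-C4, N6-O2 and C5-O9 break. The pyridine carbon ends up on nitrogen, N6, C4 and O9 stay as the isocyanate, and O2 and C5 leave in carbon dioxide.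

The forecaster reasoned that aryl groups migrate well as the nitrogen-oxygen bond departs. It reasoned that a pyridine ring is electron-poor and that the remote methoxy group would give little help. The barrier was expected to sit somewhat above that of an electron-rich aryl group. The forecaster argued that a weak nitrogen-oxygen bond in a ring would be traded for carbon dioxide and the strong cumulated double bonds of an isocyanate. The products should lie strongly downhill of the reactant.

How high is the climb? What follows is electronic energy at ωB97M-V/def2-TZVP on geometries from B3LYP-D3(BJ)/def2-SVP in the gas phase wherever nothing else is named, with each barrier counted from the reactant at its lowest located minimum. The calculation gives a barrier of 45.3 kcal/mol in electronic energy above the reactant at its lowest located minimum at ωB97M-V/def2-TZVP//B3LYP-D3(BJ)/def2-SVP in the gas phase. On the height of this climb, the blind forecast of 33.0 kcal/mol for the barrier in electronic energy above the reactant at its lowest located minimum at ωB97M-V/def2-TZVP//B3LYP-D3(BJ)/def2-SVP in the gas phase lies 12.3 kcal/mol under the calculated value.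

The count can begin at a second place, and that start yields a barrier of 44.6 kcal/mol in electronic energy above the minimum at the reactant end of the path at ωB97M-V/def2-TZVP//B3LYP-D3(BJ)/def2-SVP in the gas phase.

Next come the same geometries at other levels. Side by side, the barrier in electronic energy above the reactant at its lowest located minimum in the gas phase, always with the saddle point and the minima on both sides as optimised at B3LYP-D3(BJ)/def2-SVP, comes to 42.5 kcal/mol at B3LYP-D3(BJ)/def2-SVP, 38.1 kcal/mol at B3LYP-D3(BJ)/def2-TZVP, 50.0 kcal/mol at PBE0-D3(BJ)/def2-SVP, 49.7 kcal/mol at ωB97X-D/def2-SVP and 45.3 kcal/mol at ωB97M-V/def2-TZVP. Measured against the geometry's own level, going from B3LYP-D3(BJ)/def2-SVP to PBE0-D3(BJ)/def2-SVP//B3LYP-D3(BJ)/def2-SVP, in electronic energy in the gas phase, raises the barrier, counted from the reactant at its lowest located minimum, by 7.5 kcal/mol. The third hybrid method tells its own story: going from B3LYP-D3(BJ)/def2-SVP to ωB97X-D/def2-SVP//B3LYP-D3(BJ)/def2-SVP, in electronic energy in the gas phase, raises the barrier, counted from the reactant at its lowest located minimum, by 7.2 kcal/mol. Staying with the original functional, going from B3LYP-D3(BJ)/def2-SVP to B3LYP-D3(BJ)/def2-TZVP//B3LYP-D3(BJ)/def2-SVP, in electronic energy in the gas phase, lowers the barrier, counted from the reactant at its lowest located minimum, by 4.4 kcal/mol.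

A continuum medium comes last. For acetonitrile, going from the gas phase to a conductor-like polarizable continuum model of acetonitrile at B3LYP-D3(BJ)/def2-SVP, in electronic energy, moves the barrier, counted from the reactant at its lowest located minimum, by 0.7 kcal/mol, which counts as about the same, and going from the gas phase to the SMD (solvation model based on density) continuum model of acetonitrile at B3LYP-D3(BJ)/def2-SVP, in electronic energy, moves the barrier, counted from the reactant at its lowest located minimum, by 0.9 kcal/mol, which counts as about the same. For toluene, going from the gas phase to a conductor-like polarizable continuum model of toluene at B3LYP-D3(BJ)/def2-SVP, in electronic energy, moves the barrier, counted from the reactant at its lowest located minimum, by 0.4 kcal/mol, which counts as about the same, and going from the gas phase to the SMD (solvation model based on density) continuum model of toluene at B3LYP-D3(BJ)/def2-SVP, in electronic energy, moves the barrier, counted from the reactant at its lowest located minimum, by 0.3 kcal/mol, which counts as about the same.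

That leaves where the step leads. The path ends with a reaction energy in electronic energy between the minima at the two ends of the path at ωB97M-V/def2-TZVP//B3LYP-D3(BJ)/def2-SVP in the gas phase that comes to -40.9 kcal/mol. The geometry's own level has a reaction energy in electronic energy between the minima at the two ends of the path at B3LYP-D3(BJ)/def2-SVP in the gas phase that comes to -46.0 kcal/mol. The calculation also holds a reaction energy in electronic energy between the separate, relaxed molecules of the two sides at ωB97M-V/def2-TZVP//B3LYP-D3(BJ)/def2-SVP in the gas phase that comes to -38.1 kcal/mol. The blind forecast of -48.0 kcal/mol for the reaction energy in electronic energy between the separate, relaxed molecules of the two sides at ωB97M-V/def2-TZVP//B3LYP-D3(BJ)/def2-SVP in the gas phase lies 9.9 kcal/mol under the calculated value.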